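What does it take to split ethene out of this bicyclic ester, and what margin do I keep when I estimate a further reaction of the same kind?

Start with the drawing, `COC(=O)[C:9]1=[C:3](OC(C)=O)[C@H:1]2[CH:8]=[CH:2][C@@H:6]1[CH2:5][CH2:11]2>>COC(=O)[c:9]1[c:3](OC(C)=O)[cH:1][cH:8][cH:2][cH:6]1.[CH2:5]=[CH2:11]`, and with what sits on or next to the reacting atoms. C9 bears the methyl ester group, joined through its carbonyl carbon, and its neighbour C3 bears an acetate group, joined through oxygen. These two carbons are the ends of C3-C9, the one double bond that carries substituents. C1 and C6 are the bridgeheads, each with one hydrogen; C1 is bonded to C3, and C6 is bonded to C9. C8 and C2 each carry one hydrogen, and C5 and C11 carry two each.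

The step drawn here, read from left to right, is a retro-Diels-Alder loss of an alkene from a bicyclooctadiene to an arene.

In this reactant, C1 and C6 are linked by three bridges of two atoms each. One bridge is C3 and C9, another is C8 and C2, both double bonds as drawn, and the third is the saturated pair C11 and C5. Any two bridges make a six-membered ring with the bridgeheads, so the reactant holds three such rings. The alkene comes from the third bridge: C1-C11 breaks and C6-C5 breaks, and C5-C11 rises to a double bond. Two bonds break, and no bond forms between atoms that were unbonded. In the ring that remains, C1-C3, C1-C8, C9-C6 and C6-C2 each gain double-bond character, while C3-C9 and C2-C8 each fall in order to a ring bond of the arene. The bonds within the ester and acetate groups stay as drawn.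

What is new in the product is the benzene ring of C9, C3, C1, C8, C2 and C6, with the ester group on C9, the acetate oxygen on C3 and one hydrogen on each of the other four; beside it stands ethene, made of C5 and C11. The two stereocentres drawn at C1 and C6 are gone.

Counted from the reactant at its lowest located minimum; in this class one molecule passes through the saddle point; all at B3LYP-D3(BJ)/def2-SVP, geometries and harmonic frequencies too, as an ideal gas at 298.15 K and 1 atm. A Gibbs free energy of activation adds to the electronic barrier the changes in zero-point energy, thermal enthalpy and, times minus the temperature, entropy. This reaction's barrier: 28.7 kcal/mol in electronic energy, 26.0 kcal/mol in free energy; the correction is -2.7 kcal/mol. By itself the entropy term is -0.2 kcal/mol: on one molecule's way to the saddle point, translation and nearly all rotation stay as they were. 113 reactions of the class are counted: their median correction is -3.0 kcal/mol, and four of five run from -3.4 kcal/mol to -2.7 kcal/mol; here it lies at the upper end of that range. Among these reactions a correction of -3.0 kcal/mol brought the electronic barrier to the one in free energy, within a margin of 0.4 kcal/mol, in at least four cases in five. For this reaction the median correction gives 25.7 kcal/mol, the computed barrier 26.0 kcal/mol: a gap of 0.3 kcal/mol, inside the margin.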